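Four bonds are at stake in `COC(OC)[C@@H:7](C)[c:4]1[n:3][o:8][c:2](=O)[o:5]1>>COC(OC)[C@@H:7](C)[N:3]=[C:4]=[O:5].O=[C:2]=[O:8]`: C7-N3 forms, while C7-C4, N3-O8 and C2-O5 break. The step drawn here, read from left to right, is a loss of carbon dioxide from a dioxazolone to an isocyanate (the Lossen type). The reactant `COC(OC)[C@@H:7](C)[c:4]1[n:3][o:8][c:2](=O)[o:5]1` holds a five-membered ring. Going round it, C4 is bonded to N3, N3 to O8, O8 to C2, C2 to O5, and O5 back to C4. C2 also carries a carbonyl oxygen outside the ring, and C4 carries the side chain through C7. C7 bears a hydrogen, a methyl group and the dimethoxymethyl group. On the right stand the isocyanate `COC(OC)[C@@H:7](C)[N:3]=[C:4]=[O:5]` and carbon dioxide `O=[C:2]=[O:8]`. The isocyanate keeps C7, N3, C4 and O5, and C4-O5 rises to a double bond. The carbon dioxide takes C2, O8 and the carbonyl oxygen, and O8-C2 rises to a double bond. So the ring has to open at N3-O8 and at C2-O5, and C7 has to pass from C4 to N3.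

Unless something else is named, an energy here is an electronic energy at B3LYP-D3(BJ)/def2-SVP in the gas phase, and a barrier is counted from the minimum at the reactant end of the path. Charges are IAO charges and bond orders are Wiberg bond orders in the IAO basis. In the computed path, C2-O5 and N3-O8 are the ring bonds to look at: at 26% of the stretch of the path in which the bonds change the electronic energy at B3LYP-D3(BJ)/def2-SVP in the gas phase is 33.7 kcal/mol above the minimum at the reactant end of the path, with C7-N3 at 2.31 Å (bond order 0.05), C7-C4 at 1.54 Å (0.89), N3-O8 at 1.75 Å (0.61), C2-O5 at 1.99 Å (0.34).

Where does the transition state lie? The transition state lies at 38% of the stretch of the path in which the bonds change. How high does the path reach at that point? The calculation gives a barrier of 37.9 kcal/mol in electronic energy above the minimum at the reactant end of the path at B3LYP-D3(BJ)/def2-SVP in the gas phase. Beside it stands a barrier of 41.9 kcal/mol in electronic energy above the minimum at the reactant end of the path at ωB97M-V/def2-TZVP//B3LYP-D3(BJ)/def2-SVP in the gas phase.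

Do the four bonds change together or one after the other? Along the path N3-O8 changes before C7-N3, and along the path N3-O8 changes before C7-C4. Along the path C7-N3 lags behind C2-O5, and along the path C7-C4 lags behind C2-O5. Along the path the bonds change in one stage.

And where along the stretch does each bond reach the midpoint of its change? C2-O5 is half changed at 18% of the stretch of the path in which the bonds change, and N3-O8 is half changed at 31% of that stretch. C7-C4 is half changed at 60% of that stretch, and C7-N3 is half changed at 67% of that stretch.

How far have the four bonds come at the transition state? The four forming and breaking bonds have made 45% of their change in bond order at the transition state, on average: by that measure (under 40% early, over 60% late) it is central; where it lies on the way, in per cent of the stretch, is another measure. Which bonds have come further there, the ring bonds or the bonds at C7? N3-O8 is further along than C7-N3 at the transition state, and at the transition state, N3-O8 is further along than C7-C4. In the same way, at the transition state, C2-O5 is further along than C7-N3, and at the transition state, C2-O5 is further along than C7-C4.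

Attention then turns to C7, and to C7-N3 and C7-C4 in the calculated path: at 75% of the stretch of the path in which the bonds change the electronic energy at B3LYP-D3(BJ)/def2-SVP in the gas phase is 11.6 kcal/mol above the minimum at the reactant end of the path, with C7-N3 at 1.84 Å (bond order 0.59), C7-C4 at 1.88 Å (0.27), N3-O8 at 2.50 Å (0.01), C2-O5 at 2.52 Å (0.02). The point at 75% of that stretch is not the path's end: its energy stands 56.9 kcal/mol above the minimum at the product end of the path. The calculation closes with a reaction energy in electronic energy between the minima at the two ends of the path at B3LYP-D3(BJ)/def2-SVP in the gas phase that comes to -45.3 kcal/mol.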